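`CO[C:1](=[O:4])[CH-:8][N+:9]#[C:7]c1cccc(C(F)(F)F)c1`

A: C7-O4 has to be made, and the drawing marks no bond that has to be broken. Here is the step: `CO[C:1](=[O:4])[CH-:8][N+:9]#[C:7]c1cccc(C(F)(F)F)c1>>CO[c:1]1[o:4][c:7](-c2cccc(C(F)(F)F)c2)[n:9][cH:8]1`.

B: Then read the left side atom by atom.

A: C1 is the carbonyl carbon of the ester group, with the methoxy group on it and O4 as its carbonyl oxygen. C8 stands between C1 and N9 and carries one hydrogen and the formal negative charge. N9 bears the formal positive charge and is drawn with a triple bond to C7. C7 carries the aryl ring, which has the trifluoromethyl group in the meta position.

B: The right side has a five-membered ring with one oxygen, one nitrogen and three carbons.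

A: That ring closes through the new bond between C7 and O4. C1-O4 drops to a single bond, and C8-C1 gains double-bond character. C7-N9 is drawn triple on the left and as a ring bond on the right. The methoxy group stays on C1, and the aryl ring stays on C7.

B: Name the step.

A: The step drawn here, read from left to right, is a ring closure of a C-acyl nitrile ylide to an oxazole.

B: Then give the conventions for the numbers to come.

A: Unless the sentence names something else, read every energy as electronic energy at B3LYP-D3(BJ)/def2-SVP in the gas phase and every barrier as measured from the minimum at the reactant end of the path. By bond order is meant the Wiberg bond order in the IAO basis, by charge the IAO charge.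

B: Start with C7 and O4. How far apart do they stand at the opening of the stretch in which the bonds change?

A: 1% into the stretch of the path in which the bonds change, the electronic energy at B3LYP-D3(BJ)/def2-SVP in the gas phase stands at 4.8 kcal/mol above the minimum at the reactant end of the path; C7-O4 is 2.58 Å long (bond order 0.09).

B: Where does the transition state lie?

A: The transition state lies at 36% of the stretch of the path in which the bonds change.

B: How high does it stand?

A: In the calculation the climb comes to a barrier of 6.3 kcal/mol at B3LYP-D3(BJ)/def2-SVP in the gas phase, in electronic energy, above the minimum at the reactant end of the path. Beside it stands a barrier of 6.2 kcal/mol at ωB97M-V/def2-TZVP//B3LYP-D3(BJ)/def2-SVP in the gas phase, in electronic energy, above the minimum at the reactant end of the path.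

B: And how far has C7-O4 come at that saddle point?

A: At the transition state the forming bond stands at 18% of its change in bond order; under 40% counts as early and over 60% as late, so it is early; the per cent of the stretch measures something else, the place on the way. The path runs in two stages through a single transition state, with no minimum between them.

B: At which point of the stretch has C7-O4 made half of its change?

A: C7-O4 has made half of its change by 66% of the stretch of the path in which the bonds change.

B: Now take C7 and O4 at a point past the transition state.

A: 73% into the stretch of the path in which the bonds change, the electronic energy at B3LYP-D3(BJ)/def2-SVP in the gas phase stands at 0.4 kcal/mol below the minimum at the reactant end of the path; C7-O4 is 1.80 Å long (bond order 0.64). The point at 73% of that stretch is not the path's end: its energy stands 23.2 kcal/mol above the minimum at the product end of the path. For the step, the calculation gives a reaction energy of -23.6 kcal/mol at B3LYP-D3(BJ)/def2-SVP in the gas phase, in electronic energy, between the minima at the two ends of the path.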